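What sits on the reacting atoms, and what sits next to them? You can read that straight off the drawing: `C/[N+:5]([CH2-:8])=[CH:7]/C#N.CO[CH:4]=[CH2:1]>>CO[C@H:4]1[C@@H:7](C#N)[N:5](C)[CH2:8][CH2:1]1`. As drawn, from left to right, this step is a 1,3-dipolar cycloaddition of an azomethine ylide to an alkene. Start with the ylide on the left. Its middle atom, N5, carries a formal positive charge and a methyl group. One of its ends, C8, is a methylene carbon with a formal negative charge; the other, C7, is double-bonded to N5 and carries one hydrogen and a cyano group. And the alkene? It has a methoxy group and one hydrogen on C4, while C1 is a plain methylene end. What do you find on the right? You find one neutral molecule, with neither formal charge left. It is a saturated ring of five atoms, a pyrrolidine, with one nitrogen in it. Two bonds are new: C7-C4 forms and C8-C1 forms. C4-C1 drops to a single bond, and the ylide's carbon-nitrogen double bond is gone. C4 and C7, now directly bonded, hold the methoxy and cyano groups on neighbouring ring atoms, and each is a stereocentre as drawn. The geometries come from B3LYP-D3(BJ)/def2-SVP and stay the same at both levels; the comparison is of electronic energies in the gas phase; each reaction energy is taken between the separate, relaxed molecules of the two sides. This step's reaction energy is -53.3 kcal/mol at B3LYP-D3(BJ)/def2-SVP and -60.0 kcal/mol at ωB97M-V/def2-TZVP, a shift of -6.7 kcal/mol. Over 449 counted steps of this class, the shift has a median of -6.9 kcal/mol, eight of ten from -8.5 kcal/mol to -5.0 kcal/mol; this step is among those counted and lies inside that span. With a further step of this class in hand, take 6.9 kcal/mol off its reaction energy at B3LYP-D3(BJ)/def2-SVP to estimate the one at ωB97M-V/def2-TZVP, with a margin of 1.9 kcal/mol (how far the span above reaches from its median); it is the shift's spread that the margin measures: how near either level comes to the true value is another matter. Worked on this step, -53.3 kcal/mol less 6.9 kcal/mol makes -60.2 kcal/mol; the calculation at ωB97M-V/def2-TZVP has -60.0 kcal/mol, 0.2 kcal/mol away, inside the margin.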